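A: What the forecaster could see was a drawing, the list of bonds that change, the level and the medium, and no number of the calculation. The drawing is this: `CC(=O)[C:8](=[O:6])[CH2:2][C:1](C)=O>>CC(=O)[C:8]([O:6][C:1](C)=O)=[CH2:2]`.

B: Take me through it. What is bonded to what on the left?

A: The reactant carries three carbonyl groups. The methylene carbon C2 links C1 to C8. C1 also carries a methyl group and its own carbonyl oxygen. C8 carries O6 and a second acetyl group.

B: And what has to happen to reach the right side?

A: C1-C2 breaks and C1-O6 forms. C8-O6 drops to a single bond and C8-C2 rises to a double bond. The product has a methylene end at C2 and an ester group built on O6. At the transition state the reacting atoms C1, C2, C8 and O6 form a ring of four atoms.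

B: What did the forecaster make of that?

A: It reasoned that the acetyl group was shifting across a four-centre ring with no base or proton relay to assist. It judged the motion an essentially forbidden rearrangement. It thought the carbonyl character of C1 should soften the penalty somewhat.

B: Which barrier did that lead to?

A: The forecaster expected a barrier in the range of thermally forbidden acyl shifts, somewhat reduced by that carbonyl character.

B: And the shape of the saddle point?

A: The forecaster argued that trading a carbon-carbon bond for a carbon-oxygen bond should make the step uphill, on the mistaken premise that a carbon-oxygen single bond is the weaker of the two, when it is usually the stronger. It reasoned that an uphill four-centre step should place its transition state toward the product. It expected C1-C2 to be substantially stretched and C1-O6 to be already fairly short. The forecaster concluded that the transition state would be late.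

B: On to the calculation, then. How high is the climb?

A: Unless something else is named, an energy here is an electronic energy at ωB97M-V/def2-TZVP on geometries from B3LYP-D3(BJ)/def2-SVP in the gas phase, and a barrier is counted from the minimum at the reactant end of the path. In the calculation, the barrier in electronic energy above the minimum at the reactant end of the path in the gas phase, always with the saddle point and the minima on both sides as optimised at B3LYP-D3(BJ)/def2-SVP, comes to 48.1 kcal/mol at B3LYP-D3(BJ)/def2-SVP, 51.6 kcal/mol at M06-2X/def2-TZVP and 50.7 kcal/mol at ωB97M-V/def2-TZVP. The blind forecast of 48.0 kcal/mol for the barrier in electronic energy above the minimum at the reactant end of the path at ωB97M-V/def2-TZVP//B3LYP-D3(BJ)/def2-SVP in the gas phase lies 2.7 kcal/mol under the calculated value.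

B: One climb or several?

A: The path runs in one stage.

B: Now the bond that breaks. What does the geometry say?

A: The calculation starts from C1-C2 measuring 1.53 Å at the reactant end of the path. The transition state has C1-C2 measuring 2.11 Å at the transition state. The forecast of 2.10 Å for C1-C2 is 0.01 Å shorter than the calculated value and counts as a hit.

B: And the bond that forms?

A: The path ends with C1-O6 measuring 1.38 Å at the product end of the path. The optimised transition state has C1-O6 measuring 1.87 Å at the transition state. The forecast of 1.95 Å for C1-O6 is 0.08 Å longer than the calculated value and counts as a hit.

B: Lengths are one measure. What can be said of the atoms in that ring?

A: The charges are IAO charges and the bond orders are of Wiberg's kind, in the IAO basis, at B3LYP-D3(BJ)/def2-SVP. The carbon that moves carries a charge of 0.40 e on C1 at the reactant end of the path and then a charge of 0.47 e on C1 at the transition state. The carbon it departs from has a charge of -0.35 e on C2 at the reactant end of the path and then a charge of -0.44 e on C2 at the transition state. On the oxygen, the computed values are a charge of -0.38 e on O6 at the reactant end of the path and then a charge of -0.42 e on O6 at the transition state.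

B: And the bonds themselves?

A: The transition state shows a C1-O6 bond order of 0.41 beside a C1-C2 bond order of 0.38. Around C8 it shows a C8-C2 bond order of 1.35 and a C8-O6 bond order of 1.42.

B: How far along their way does that put the two bonds on the list of forming and breaking?

A: C1-O6 has covered 40% of the way to its product bond order, and C1-C2 has covered 62% of the way to its product bond order. C1-C2 is further along than C1-O6 at the transition state. The two forming and breaking bonds have made 51% of their change in bond order on average at the transition state.

B: Where does that leave the saddle point?

A: The blind forecast that the transition state would be late does not hold: the saddle point is central.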